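`C[C@@:1]12CC[C@@H:8]([N:9]=[N:5]1)[N:7]=[N:4]2>>C[C:1]1=[N:5][N:9]=[CH:8]CC1.[N:7]#[N:4]`

`CC(C)O[C@H]1C[C@:1]2(C)[N:5]=[N:9][C@H:8]1[N:7]=[N:4]2>>CC(C)O[C@H]1C[C:1](C)=[N:5][N:9]=[CH:8]1.[N:7]#[N:4]`

The two reactions drawn here belong to one class: read from left to right, each is a retro-Diels-Alder loss of dinitrogen from the bridged adduct of an azine and an alkene or allene.

The reacting core is the same in the hydrogen member and the isopropoxy member. Each starting molecule is a bicyclic cage with two bridgehead carbons, C1 and C8, joined by three bridges: N4 and N7 doubly bonded to each other, N5 and N9 doubly bonded to each other, and a two-carbon chain. C1 bears a methyl group and C8 a hydrogen. In both reactions two bonds break, C1-N4 and N7-C8, and no new bond forms between separate atoms. C1-N5 rises to a double bond, C8-N9 rises to a double bond, N9-N5 drops to a single bond, and N4-N7 becomes the triple bond of dinitrogen, which leaves as one product. The other product is a six-membered ring of C1, N5, N9, C8 and the two chain carbons, with the methyl group on C1. The one change lies in the chain. In the hydrogen member it consists of two methylene groups. In the isopropoxy member, the chain carbon bonded to C8 carries an isopropoxy group through its oxygen in place of one hydrogen, and the chain carbon bonded to C1 is a methylene. The group sits next to C8, an atom that loses a bond, and stands on no reacting atom itself. It passes unchanged into the six-membered product, on the ring carbon beside C8.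

No structure is optimised anew for either level: the geometries are those of B3LYP-D3(BJ)/def2-SVP; gaps of 1.0 kcal/mol or less are left uncalled; for either member a barrier is the height above the reactant at its lowest located minimum; the barriers are given in electronic energy, in the gas phase.

For the hydrogen member the barrier at B3LYP-D3(BJ)/def2-SVP is 9.8 kcal/mol, for the isopropoxy member it is 11.2 kcal/mol; between the two lies a gap of 1.4 kcal/mol, the hydrogen member being the lower.

At B3LYP-D3(BJ)/def2-TZVP, the hydrogen member has a barrier of 8.6 kcal/mol and the isopropoxy member one of 10.0 kcal/mol; the gap is 1.4 kcal/mol, and the lower barrier is the hydrogen member's.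

The change from B3LYP-D3(BJ)/def2-SVP to B3LYP-D3(BJ)/def2-TZVP moves the hydrogen member's barrier by -1.2 kcal/mol and the isopropoxy member's by -1.2 kcal/mol: taken as the isopropoxy member's barrier less the hydrogen member's, the gap is +1.4 kcal/mol before the change and after, the same to the tenth.

For the 416 pairs counted in this class, which 385 reactions make up, the sizes of the moves have these medians: 1.3 kcal/mol for a barrier, 0.1 kcal/mol for a gap; for eight of ten gaps the move is 0.3 kcal/mol or less; of the 71 pairs with a called gap at B3LYP-D3(BJ)/def2-SVP the order is the same at B3LYP-D3(BJ)/def2-TZVP for 55, the other way round for none and too close to call for 16; this pair is among those counted.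

With a further pair of the class in view, carry the gap over from B3LYP-D3(BJ)/def2-SVP to B3LYP-D3(BJ)/def2-TZVP unchanged and allow 0.3 kcal/mol, which covers eight cases of ten; a single barrier is another matter: its median move, 1.3 kcal/mol, is at least twice the gap's, 0.1 kcal/mol; how true either level is lies outside these numbers.

With 0.0 kcal/mol, the move of this pair's gap lies within the allowance of 0.3 kcal/mol; the hydrogen member has the lower barrier at B3LYP-D3(BJ)/def2-SVP and at B3LYP-D3(BJ)/def2-TZVP alike: the order holds.

How often such an estimate holds was counted on some computed cases of the class; for further cases it may hold less often.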